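Student: What happens, bond by bond, when this ylide meets this alkyne, and how high is the barrier?

Tutor: Let us start from the bonds. Two bonds have to be made and none has to break in `[CH:7]#[N+:8][CH2-:1].COc1ccc(C[C:2]#[CH:4])cc1>>COc1ccc(C[C:2]2=[CH:4][CH2:1][N:8]=[CH:7]2)cc1`: C7-C2 forms and C1-C4 forms. Take the partners one at a time. In `[CH:7]#[N+:8][CH2-:1]`, C1 is the methylene end and carries the formal negative charge, N8 in the middle carries the formal positive charge, and C7 is the carbon at the other end, triply bonded to N8. In `[CH:4]#[C:2]Cc1ccc(OC)cc1`, the triple bond joins C4, the terminal carbon with its hydrogen, to C2, which carries a methylene link to a benzene ring with a methoxy group in the para position. So C1 ends up on C4 and C7 on C2, and the three-atom chain of the ylide spans the two alkyne carbons. C2-C4 and C7-N8 are each drawn triple on the left and double on the right. The drawn product, `COc1ccc(CC2=CCN=C2)cc1`, holds a five-membered ring with one nitrogen in it. As drawn, from left to right, this step is a 1,3-dipolar cycloaddition of a nitrile ylide to an alkyne.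

Two things stay open from the structures alone: where the transition state lies on the path, and how the two new bonds share out the change. For the energies, what follows is electronic energy at B3LYP-D3(BJ)/def2-SVP in the gas phase wherever nothing else is named, with each barrier counted from the complex of the two partners. For the bonds, bond orders are Wiberg bond orders in the IAO basis.

Now let us walk along the path from the reactant end. Where does the transition state lie? The transition state lies at 26% of the stretch of the path in which the bonds change. Take the pairs C7 and C2, C1 and C4: at 26% of the stretch of the path in which the bonds change the electronic energy at B3LYP-D3(BJ)/def2-SVP in the gas phase is 12.5 kcal/mol above the complex of the two partners, with C7-C2 at 2.43 Å (bond order 0.21), C1-C4 at 2.47 Å (0.22).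

How high is the climb? The saddle point carries a barrier of 12.5 kcal/mol in electronic energy above the complex of the two partners at B3LYP-D3(BJ)/def2-SVP in the gas phase. Next to it stands a barrier of 13.4 kcal/mol in electronic energy above the complex of the two partners at ωB97M-V/def2-TZVP//B3LYP-D3(BJ)/def2-SVP in the gas phase.

How far have the bond changes come at that saddle point? Judged by how far the bond changes have come at the transition state, 20% on average (under 40% early, over 60% late), the transition state is early; the per cent of the stretch says where it lies on the way, which is another measure. And which of the two new bonds has come further there? At the transition state, C1-C4 and C7-C2 are about equally far along.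

Do C1-C4 and C7-C2 change together or one after the other along the whole stretch? Along the path C1-C4 and C7-C2 change together. Along the path the bonds change in one stage.

Now look again at the atoms of C7-C2 and C1-C4: at 76% of the stretch of the path in which the bonds change the electronic energy at B3LYP-D3(BJ)/def2-SVP in the gas phase is 38.5 kcal/mol below the complex of the two partners, with C7-C2 at 1.83 Å (bond order 0.85), C1-C4 at 1.90 Å (0.85). At 76% of that stretch the path is not yet at its end: the energy there lies 47.9 kcal/mol above the minimum at the product end of the path. The step has a reaction energy in electronic energy between the minima at the two ends of the path at B3LYP-D3(BJ)/def2-SVP in the gas phase that comes to -86.4 kcal/mol.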